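Question: in the step `C=CC[N:9]=[N+:6]=[N-:4].FC(F)(F)OC[C:1]#[CH:7]>>C=CC[n:9]1[n:6][n:4][cH:7][c:1]1COC(F)(F)F`, what is each molecule, which bonds are new on the product side, and which bonds are gone? On the azide, N9 carries an allyl group through that group's methylene carbon, and N4, at the other end of the nitrogen chain, carries no substituent. On the alkyne, C1 carries a methylene group whose oxygen bears the trifluoromethyl group, and C7 carries a hydrogen. The step drawn here, read from left to right, is a 1,3-dipolar cycloaddition of an azide to an alkyne. One reactant is allyl azide, a chain of three nitrogens drawn with a positive formal charge on the central N6 and a negative formal charge on the terminal N4. The other is a terminal alkyne, with a triple bond between C1 and C7 and a trifluoromethyl ether in its side chain. The product is one neutral molecule built on a five-membered ring of N9, N6, N4, C7 and C1. On the product side, N9-C1 is a new bond and N4-C7 is a new bond. No pair of atoms bonded on the left is parted on the right: C1-C7 and N6-N4 both stand in the ring as ring bonds. The allyl group on N9 and the side chain on C1 stand on neighbouring ring atoms. Only the level of the energy changes: the geometries are those of B3LYP-D3(BJ)/def2-SVP; electronic energies in the gas phase are used throughout; a reaction energy is the difference between the separate, relaxed molecules of the two sides. The reaction energy of this step is -79.4 kcal/mol at B3LYP-D3(BJ)/def2-SVP, -70.5 kcal/mol at B3LYP-D3(BJ)/def2-TZVP, a shift of +8.9 kcal/mol. For this class (427 counted steps), the shift has a median of +8.2 kcal/mol, eight of ten from +7.1 kcal/mol to +9.3 kcal/mol; this step, one of those counted, lies inside that span. For a further step of this class, the estimate of the reaction energy at B3LYP-D3(BJ)/def2-TZVP is the value at B3LYP-D3(BJ)/def2-SVP plus 8.2 kcal/mol, allowing 1.1 kcal/mol (how far the span above reaches from its median); what the margin covers is the shift's spread among the counted steps, not the error of either level. For this step the rule yields -79.4 kcal/mol plus 8.2 kcal/mol, that is -71.2 kcal/mol; the calculation at B3LYP-D3(BJ)/def2-TZVP has -70.5 kcal/mol, 0.7 kcal/mol away, inside the margin.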